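In the diazo compound `C[CH:4]=[N+:6]=[N-:5]`, the carbon C4 carries a methyl group and one hydrogen and is double-bonded to N6, which bears a formal positive charge; N5, at the end of the three-atom chain, bears a formal negative charge. In the nitrile `CN(c1ccccc1)[C:3]#[N:8]`, the carbon C3 is attached to an amine nitrogen that carries a methyl group and a phenyl group, and C3 is triple-bonded to the terminal N8. These two molecules combine to give `CN(c1ccccc1)[C:3]1=[N:8][N:5]=[N:6][C@H:4]1C`. The step drawn here, read from left to right, is a 1,3-dipolar cycloaddition of a diazo compound to a nitrile.

Two bonds form, and each joins one molecule to the other. The new bond C4-C3 links the substituted carbon end of the diazo chain to the carbon of the nitrile, and the new bond N5-N8 links the two terminal nitrogens. C4-N6 drops to a single bond. C3-N8 drops from a triple to a double bond. N6-N5 is drawn as a double bond on both sides of the arrow. No bond to hydrogen takes part, and the phenyl group and both methyl groups are carried along as drawn. The product contains every atom of the two reactants and has a new ring of five atoms. In that ring, C4 is a stereocentre bearing its methyl group and hydrogen, C3 bears the amine nitrogen, and N6 and N5 carry no formal charge.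

Counted from the separated molecules: electronic energies, gas phase, geometries from B3LYP-D3(BJ)/def2-SVP throughout. +2.6 kcal/mol: by so much this step's barrier moves from B3LYP-D3(BJ)/def2-SVP, 16.1 kcal/mol, to B3LYP-D3(BJ)/def2-TZVP, 18.7 kcal/mol. Over 47 steps of the class, computed alike, that change has a median of +3.2 kcal/mol; its middle eight tenths run from +2.3 kcal/mol to +7.0 kcal/mol: this step lies inside that span. What to allow for on a next step of this class computed alike: 3.8 kcal/mol around the barrier at B3LYP-D3(BJ)/def2-SVP with the class's median added, as in eight of ten or more of these steps. For this step too the sum came within the allowance: 19.3 kcal/mol, 0.6 kcal/mol from its barrier at B3LYP-D3(BJ)/def2-TZVP; with nothing added the two barriers lie 2.6 kcal/mol apart; this step is itself among the 47 steps counted.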